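Look at the two ends of this chain: `CO/[CH:5]=[CH:10]/[CH:11]=[CH:6]\[CH:4]=[CH:7]/[CH:3]=[CH2:9]>>CO[C@@H:5]1[CH2:9]\[CH:3]=[CH:7]/[CH:4]=[CH:6]\[CH:11]=[CH:10]/1`. What sits on them? C5 carries a methoxy group and one hydrogen, and its neighbour along the chain is C10. C9, at the other end, is a bare methylene end, with C3 as its neighbour. Now compare the two sides. C9-C5 forms, and that is the new bond of the drawing. C9-C3, C7-C4, C6-C11 and C10-C5 each drop to a single bond, and C3-C7, C4-C6 and C11-C10 each rise to a double bond. The product is a ring of eight carbon atoms. The methoxy group stays on C5.

The step drawn here, read from left to right, is an 8 pi electrocyclic ring closure of an octatetraene. The barrier is counted from the lowest conformer of the tetraene; the reactant end of the computed path is a coiled form of the chain that lies above that conformer, so a height counted from that end is smaller and is not the barrier of the reaction.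

Where do the geometries come from? The saddle point and the minima on both sides were optimised at B3LYP-D3(BJ)/def2-SVP in the gas phase, and every other level you meet here is a single point on those geometries. So you have two open questions. How high is the barrier of this step? And how far does that number differ from level to level? Unless the sentence names something else, read every energy as electronic energy at B3LYP-D3(BJ)/def2-SVP in the gas phase and every barrier as measured from the reactant at its lowest located minimum.

Start with the level that changes the basis set alone: in electronic energy in the gas phase, the change from B3LYP-D3(BJ)/def2-SVP to B3LYP-D3(BJ)/6-31G(d)//B3LYP-D3(BJ)/def2-SVP moves the barrier, counted from the reactant at its lowest located minimum, by 0.7 kcal/mol: the two values count as about the same. Then take the level that changes both the functional and the basis set: in electronic energy in the gas phase, the change from B3LYP-D3(BJ)/def2-SVP to M06-2X/6-311+G(d,p)//B3LYP-D3(BJ)/def2-SVP raises the barrier, counted from the reactant at its lowest located minimum, by 1.9 kcal/mol. And the barriers themselves? On the geometries optimised at B3LYP-D3(BJ)/def2-SVP, the saddle point's and those of the minima on both sides, the barrier in electronic energy above the reactant at its lowest located minimum in the gas phase comes to 14.5 kcal/mol at B3LYP-D3(BJ)/def2-SVP, 13.8 kcal/mol at B3LYP-D3(BJ)/6-31G(d) and 16.4 kcal/mol at M06-2X/6-311+G(d,p).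

What about the product, measured against the reactant? Take the three levels in the same order. The geometry's own level gives a reaction energy that comes to -4.5 kcal/mol in electronic energy between the reactant and the product, each at its lowest located minimum at B3LYP-D3(BJ)/def2-SVP in the gas phase. Next comes a reaction energy that comes to -5.7 kcal/mol in electronic energy between the reactant and the product, each at its lowest located minimum at B3LYP-D3(BJ)/6-31G(d)//B3LYP-D3(BJ)/def2-SVP in the gas phase. The third entry is a reaction energy that comes to -8.5 kcal/mol in electronic energy between the reactant and the product, each at its lowest located minimum at M06-2X/6-311+G(d,p)//B3LYP-D3(BJ)/def2-SVP in the gas phase.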